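`COC(=O)[C:5](C)=[N+:4]=[N-:6].Cl[C:9]#[CH:7]`

C5 of `COC(=O)[C:5](C)=[N+:4]=[N-:6]` carries a methyl group and a methyl ester group and is doubly bonded to N4, which bears a positive formal charge and is doubly bonded to N6, the end atom with the negative formal charge. The second reactant, `Cl[C:9]#[CH:7]`, is an alkyne: C9 carries chlorine, C7 carries hydrogen, and C9-C7 is a triple bond. The product side holds one molecule, `COC(=O)[C@:5]1(C)[N:4]=[N:6][CH:7]=[C:9]1Cl`. The step drawn here, read from left to right, is a 1,3-dipolar cycloaddition of a diazo compound to an alkyne. Two bonds form: C5-C9 joins the carbon bearing the ester group to the carbon bearing chlorine, and N6-C7 joins the end nitrogen to the carbon bearing hydrogen. No drawn bond breaks. The new ring has five atoms, in the sequence C5, N4, N6, C7, C9, and the product is drawn with no formal charges. C5-N4 drops to a single bond. C9-C7 is a double bond in the product. C5 now bears four different groups, namely the methyl group, the ester group, N4 and C9, and it is drawn as a stereocentre with one defined configuration.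

Both levels are run on one set of geometries, from B3LYP-D3(BJ)/def2-SVP; all energies are electronic energies in the gas phase; reaction energies are differences between the separate, relaxed molecules of the two sides. This step's reaction energy reads -48.4 kcal/mol at M06-2X/def2-TZVP and -54.4 kcal/mol at ωB97M-V/def2-TZVP: a shift of -6.0 kcal/mol. Over 479 counted steps of this class, the same change of level shifts the reaction energy by -5.3 kcal/mol in the median, by -6.2 kcal/mol to -4.4 kcal/mol in eight of ten; this step is among those counted and lies inside that span. For a further step in this class, take 5.3 kcal/mol off the value at M06-2X/def2-TZVP, and the result estimates its reaction energy at ωB97M-V/def2-TZVP, with a margin of 0.9 kcal/mol, that span's farthest reach from its median; such a margin covers the move from one level to the other and says nothing of the error left at the second. This step by the rule: -48.4 kcal/mol less 5.3 kcal/mol comes to -53.7 kcal/mol; the calculation at ωB97M-V/def2-TZVP has -54.4 kcal/mol, 0.7 kcal/mol away, inside the margin.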